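`CC(C)C[C:5](/[CH:1]=[N:8]/C)=[C:7](\C)[CH3:9]>>CC(C)C/[C:5](=[CH:1]/[NH:8]C)[C:7](C)=[CH2:9]`

`C/[N:8]=[CH:1]/[C:5](C1CCC1)=[C:7](/C)[CH3:9]>>C[NH:8]/[CH:1]=[C:5](/C1CCC1)[C:7](C)=[CH2:9]`

As drawn, from left to right, either reaction is a [1,5] sigmatropic shift of hydrogen from a methyl group, cis to the imine carbon and facing the lone pair of nitrogen, to the nitrogen of a 1-azadiene, giving a dienamine.

The isobutyl member and the cyclobutyl member share the same working part. Each molecule is an imine with a methyl group on N8, and the imine carbon C1 is joined to C5, one end of a carbon-carbon double bond to C7. C7 carries two methyl groups, and one of them, C9, holds the hydrogen H9 that moves. Along the chain the atoms run N8, C1, C5, C7, C9. In both reactions the H9-N8 bond forms and the H9-C9 bond breaks. In the same step, C9-C7 rises to a double bond, C5-C1 rises to a double bond, C7-C5 drops to a single bond and C1-N8 drops to a single bond. The one group that is changed sits on C5, the middle atom of that chain. In the isobutyl member it is an open branch of four carbons, joined through its methylene end. In the cyclobutyl member it is a four-membered carbon ring, joined through one ring carbon. The bond from this group to C5 stays as drawn. Each product is a dienamine: N8 carries the former H9 and its methyl group, C1 and C5 are doubly bonded, and C7 holds a methylene end at C9 beside its remaining methyl group.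

At 1.0 kcal/mol or less a gap counts as too close to call; either member's barrier starts from the reactant at its lowest located minimum; each structure is the one optimised at B3LYP-D3(BJ)/def2-SVP, whatever the level of its energy; the barriers are told in electronic energy, in the gas phase.

The isobutyl member's barrier stands at 27.6 kcal/mol and the cyclobutyl member's at 23.8 kcal/mol at B3LYP-D3(BJ)/def2-SVP; the gap is 3.8 kcal/mol, and the lower barrier is the cyclobutyl member's.

The barriers at ωB97M-V/def2-TZVP are 31.6 kcal/mol for the isobutyl member and 27.7 kcal/mol for the cyclobutyl member; the cyclobutyl member's is the lower by 3.9 kcal/mol.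

Set against B3LYP-D3(BJ)/def2-SVP, ωB97M-V/def2-TZVP moves the isobutyl member's barrier by +4.0 kcal/mol and the cyclobutyl member's by +3.9 kcal/mol; the cyclobutyl member's barrier less the isobutyl member's makes a gap of -3.8 kcal/mol before the change and of -3.9 kcal/mol after, a move of 0.1 kcal/mol.

With 59 pairs of 47 reactions of this class counted, the same change of level moves a barrier by 3.9 kcal/mol in the median and a pair's gap by 0.3 kcal/mol, sizes without sign; eight of ten gaps move by 0.8 kcal/mol or less; the order that is called at B3LYP-D3(BJ)/def2-SVP, in 44 pairs, stands at ωB97M-V/def2-TZVP in 39, is turned round in none and is too close to call in 5; this pair is among those counted.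

As for a further pair of this class, carry the gap over from B3LYP-D3(BJ)/def2-SVP to ωB97M-V/def2-TZVP unchanged and allow 0.8 kcal/mol, which covers eight cases of ten; the barriers themselves move at least twice as far: 3.9 kcal/mol in the median against 0.3 kcal/mol; these numbers leave aside how near either level comes to the truth.

This pair's gap moves by 0.1 kcal/mol, within the 0.8 kcal/mol that eight of ten keep; the cyclobutyl member has the lower barrier at B3LYP-D3(BJ)/def2-SVP and at ωB97M-V/def2-TZVP alike: the order holds.

How often such an estimate holds was counted on some computed cases of the class; for further cases it may hold less often.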